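Which bonds have to be made and broken in `CC[C@@H:7]([CH2:3]C(=O)C(F)(F)F)[O:8][C:9](SC)=[S:6]>>CC/[CH:7]=[CH:3]/C(=O)C(F)(F)F.CS[C:9](=[O:8])[SH:6]`? You need one new bond, H3-S6, and you lose two, H3-C3 and C7-O8.

The step drawn here, read from left to right, is a Chugaev elimination.

What is the reactant? It is a single molecule, and you can start reading it at C7, a stereocentre as drawn, which bears an ethyl group, a hydrogen, C3 and O8. C3 is a methylene carbon: it carries H3, a second hydrogen and a ketone carbonyl group, and the carbonyl carbon bears a trifluoromethyl group. O8 links C7 to C9. C9 carries a methylthio group and S6, which is joined to it by a double bond.

What do you find on the product side? There are two molecules. The first is a trifluoromethyl ketone with a carbon-carbon double bond: the ethyl group stands on C7, the ketone carbonyl group stands on C3, and the two are drawn trans across C3-C7. The second is a small molecule built around C9, which bears O8, the methylthio group and S6, and here S6 carries the former H3.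

And the bonds between the reacting atoms that are neither made nor broken? C3-C7 rises to a double bond, O8-C9 rises to a double bond, and C9-S6 drops to a single bond. At the transition state, the reacting atoms form a ring of six atoms.

Both levels are run on one set of geometries, from B3LYP-D3(BJ)/def2-SVP; reaction energies are differences between the separate, relaxed molecules of the two sides; electronic energies in the gas phase are used throughout.

This step's reaction energy reads 12.7 kcal/mol at B3LYP-D3(BJ)/def2-SVP and 10.3 kcal/mol at ωB97M-V/def2-TZVP: a shift of -2.4 kcal/mol.

Over 224 counted steps of this class, the median shift is -2.2 kcal/mol and eight of ten fall between -3.4 kcal/mol and -0.6 kcal/mol; this step, one of those counted, lies inside that span.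

For a further step in this class, take 2.2 kcal/mol off the value at B3LYP-D3(BJ)/def2-SVP, and the result estimates that step's reaction energy at ωB97M-V/def2-TZVP, allowing 1.6 kcal/mol, as far as that span reaches from the median; such a margin covers the move from one level to the other and says nothing of the error left at the second; a margin of more than half the median (1.6 kcal/mol on 2.2 kcal/mol) leaves the sign of the shift settled in eight cases of ten and its size open between -3.4 kcal/mol and -0.6 kcal/mol: what carries over is which way, not how far.

This step by the rule: 12.7 kcal/mol less 2.2 kcal/mol comes to 10.5 kcal/mol; at ωB97M-V/def2-TZVP the calculation gives 10.3 kcal/mol; the two values lie 0.2 kcal/mol apart, inside the margin; the rule aside, 2.4 kcal/mol separates the value at B3LYP-D3(BJ)/def2-SVP from the value at ωB97M-V/def2-TZVP.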